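The four-carbon partner `[CH2:1]=[CH:6][CH:9]=[CH2:5]` has two methylene ends, C1 and C5, and carries only hydrogen along its chain. The other partner, `O=C/[CH:3]=[CH:4]/Cl`, has a formyl group on C3 and a chlorine atom on C4, one on each side of its carbon-carbon double bond.

Which bonds have to change to reach `O=C[C@H:3]1[CH2:1][CH:6]=[CH:9][CH2:5][C@@H:4]1Cl`? C1-C3 forms and C5-C4 forms. C6-C9 rises to a double bond. C1-C6 drops to a single bond, C9-C5 drops to a single bond, and C3-C4 drops to a single bond. The product as drawn is a cyclohexene in which the formyl-bearing carbon and the chlorine-bearing carbon are neighbours.

What does the saddle point look like? The reacting atoms form a ring of six atoms there, the approach is endo, and the four-carbon partner is s-cis.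

How are the energies counted? Throughout what comes next, the level is B3LYP-D3(BJ)/def2-SVP in the gas phase and the energies are given in electronic energy, unless something else is named; a barrier is counted from the separated molecules. The saddle point and the minima on both sides were optimised at that level, and each other level is a single point on those structures.

How high is the barrier at the geometry's own level? The optimised structures yield a barrier of 10.7 kcal/mol in electronic energy above the separated molecules at B3LYP-D3(BJ)/def2-SVP in the gas phase.

What do the other levels make of the same saddle point? One single point returns a barrier of 20.9 kcal/mol in electronic energy above the separated molecules at B3LYP/def2-SVP//B3LYP-D3(BJ)/def2-SVP in the gas phase. With a different level, the calculation finds a barrier of 12.6 kcal/mol in electronic energy above the separated molecules at M06-2X/6-31G(d)//B3LYP-D3(BJ)/def2-SVP in the gas phase. Next stands a barrier of 14.2 kcal/mol in electronic energy above the separated molecules at M06-2X/6-311+G(d,p)//B3LYP-D3(BJ)/def2-SVP in the gas phase. Then comes a barrier of 16.5 kcal/mol in electronic energy above the separated molecules at M06-2X/def2-TZVP//B3LYP-D3(BJ)/def2-SVP in the gas phase. The remaining single point has a barrier of 12.4 kcal/mol in electronic energy above the separated molecules at PBE0-D3(BJ)/def2-TZVP//B3LYP-D3(BJ)/def2-SVP in the gas phase.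

How does each of these stand against the geometry's own level? Set against B3LYP-D3(BJ)/def2-SVP, B3LYP/def2-SVP//B3LYP-D3(BJ)/def2-SVP raises the barrier, counted from the separated molecules, by 10.1 kcal/mol, both in electronic energy in the gas phase. Set against B3LYP-D3(BJ)/def2-SVP, M06-2X/6-31G(d)//B3LYP-D3(BJ)/def2-SVP raises the barrier, counted from the separated molecules, by 1.8 kcal/mol, both in electronic energy in the gas phase. Set against B3LYP-D3(BJ)/def2-SVP, M06-2X/6-311+G(d,p)//B3LYP-D3(BJ)/def2-SVP raises the barrier, counted from the separated molecules, by 3.5 kcal/mol, both in electronic energy in the gas phase. Set against B3LYP-D3(BJ)/def2-SVP, M06-2X/def2-TZVP//B3LYP-D3(BJ)/def2-SVP raises the barrier, counted from the separated molecules, by 5.8 kcal/mol, both in electronic energy in the gas phase. Set against B3LYP-D3(BJ)/def2-SVP, PBE0-D3(BJ)/def2-TZVP//B3LYP-D3(BJ)/def2-SVP raises the barrier, counted from the separated molecules, by 1.7 kcal/mol, both in electronic energy in the gas phase.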